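Seeing `COC(=O)[C:7]1=[C:2](C(=O)N(C)C)[C@@H:3]2O[C@H:1]1[CH:5]=[CH:4]2>>COC(=O)[C:7]#[C:2]C(=O)N(C)C.o1[cH:3][cH:4][cH:5][cH:1]1`, the forecaster thought at once of a bicyclic adduct that should come apart into two fragments. The step drawn here, read from left to right, is a retro-Diels-Alder loss of an alkyne from a 7-oxanorbornadiene to a furan.

I read the drawing for myself now. On the left I have one molecule. On the right I have two. C1 and C3 are the bridgeheads. The bridging oxygen joins them. C7 carries the ester group and C2 carries the dimethylamide group. C7 and C2 share a double bond. C4 and C5 share the other one. Two bonds break: C3-C2 and C1-C7. The right side shows a furan ring and an alkyne. So C3-C4 and C5-C1 gain double-bond character, C4-C5 drops to a single bond, and C7-C2 ends as a triple bond. That settles the bookkeeping.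

Now the forecast, one step at a time. The forecaster judged the driving force to be strong. It reasoned that the bicyclic skeleton would be relieved and that the new furan ring would pay for the step. It also thought the triple bond would gain from conjugation with two carbonyl groups. The forecaster argued that two separating fragments should help as well. From all this the forecaster guessed a figure for the free-energy barrier.

Then the bonds. The forecaster thought the ester group the stronger acceptor. It reasoned that C7 should carry the developing charge and unsaturation more easily. It concluded that C1-C7 would run slightly ahead of C3-C2 and be a little longer at the transition state. It guessed one length for each bond. The forecaster assumed a strongly exergonic step. It expected much of the gain to be felt while the bonds were still short. It therefore expected an early transition state.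

I add no guess of my own. I go to the calculation. The level is ωB97X-D/def2-TZVP//B3LYP-D3(BJ)/def2-SVP in the gas phase and the energies are given in free energy (low modes after Grimme, 1 atm), unless something else is named; a barrier is counted from the reactant at its lowest located minimum. I check the saddle point. The calculation locates it with a single imaginary frequency of 370i cm-1. One more check comes before the height. Going from the gas phase to the SMD (solvation model based on density) continuum model of acetonitrile at B3LYP-D3(BJ)/def2-SVP, in electronic energy, moves the barrier, counted from the reactant at its lowest located minimum, by 0.1 kcal/mol, which counts as about the same. Going from the gas phase to the SMD (solvation model based on density) continuum model of toluene at B3LYP-D3(BJ)/def2-SVP, in electronic energy, moves the barrier, counted from the reactant at its lowest located minimum, by 0.1 kcal/mol, which counts as about the same. Now the height itself. With the saddle point and the minima on both sides kept as optimised at B3LYP-D3(BJ)/def2-SVP, the barrier in free energy (low modes after Grimme, 1 atm) above the reactant at its lowest located minimum in the gas phase comes to 30.4 kcal/mol at B3LYP-D3(BJ)/def2-SVP, 31.0 kcal/mol at B3LYP-D3(BJ)/6-31G(d), 32.2 kcal/mol at M06-2X/def2-TZVP, 35.8 kcal/mol at PBE0-D3(BJ)/def2-SVP and 35.7 kcal/mol at ωB97X-D/def2-TZVP. The blind forecast of 27.0 kcal/mol for the barrier in free energy (low modes after Grimme, 1 atm) above the reactant at its lowest located minimum at ωB97X-D/def2-TZVP//B3LYP-D3(BJ)/def2-SVP in the gas phase lies 8.7 kcal/mol under the calculated value.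

On to the geometry. I take C3-C2. The optimised path carries me from C3-C2 at 1.55 Å at the reactant end of the path to C3-C2 at 1.93 Å at the transition state. The forecast of 2.13 Å for C3-C2 is 0.20 Å longer than the calculated value. Then C1-C7. In the computed structure I go from C1-C7 at 1.55 Å at the reactant end of the path to C1-C7 at 2.46 Å at the transition state. The forecast of 2.20 Å for C1-C7 is 0.26 Å shorter than the calculated value.

The lengths are settled. The motion at the saddle point comes next. C3-C2 makes up 74% of the stretching of the two breaking bonds in the imaginary mode, and C1-C7 makes up 26% of the stretching of the two breaking bonds in the imaginary mode.

Now I want a second measure. By bond order is meant the Wiberg bond order in the IAO basis, by charge the IAO charge, at B3LYP-D3(BJ)/def2-SVP. I fix the shape of the path. Along the path the bonds change in one stage. For the sequence, along the path C1-C7 changes before C3-C2. I walk round the ring carbons at the saddle point and find C3-C4 with a bond order of 1.25 at the transition state, C5-C1 with a bond order of 1.37 and C4-C5 with a bond order of 1.52. The bridge shows C7-C2 with a bond order of 2.25. The two breaking bonds come in at C3-C2 with a bond order of 0.49 and C1-C7 with a bond order of 0.24.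

One question remains: how far have they come? C3-C2 stands at 49% of its change in bond order, and C1-C7 stands at 75% of its change in bond order. On average the two breaking bonds stand at 62% of their change in bond order. The blind forecast that the transition state would be early does not hold: the transition state is late.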